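`CC[CH:8]=[N+:5]=[N-:7].COC(=O)[C:2]#[C:9]C(F)(F)F`

Two bonds have to be made, C8-C9 and N7-C2, and no bond of either partner is cut outright. The partners are `CC[CH:8]=[N+:5]=[N-:7]`, in which C8 carries an ethyl group and a hydrogen and is joined through N5 to the terminal N7, and `COC(=O)[C:2]#[C:9]C(F)(F)F`, in which C2 bears the methyl ester group and C9 the trifluoromethyl group. The product is `CC[C@@H:8]1[N:5]=[N:7][C:2](C(=O)OC)=[C:9]1C(F)(F)F`. In it the atoms C8, N5, N7, C2 and C9 make up a ring of five members. Inside that ring the drawn structures show what else has to give. C9-C2 goes from a triple bond to a double bond, and C8-N5 drops to a single bond. C8 ends up with four different neighbours and is a stereocentre in the product.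

Several things are left open by the drawings. Where do the two pairs of atoms stand at the reactant end of the path, and what does the energy amount to there? How high is the barrier, and where on the path does the transition state lie? Do the two new bonds change as a pair or in sequence? Is there any stop on the way?

Two conventions are needed for what comes next. For the energies, barriers are counted from the complex of the two partners; unless something else is named they are given in electronic energy, in the gas phase, at B3LYP-D3(BJ)/def2-SVP. For the bonds, the bond orders are of Wiberg's kind, in the IAO basis.

The walk starts at the reactant end, where the two gaps to be closed are the thing to look at: at 3% of the stretch of the path in which the bonds change the electronic energy at B3LYP-D3(BJ)/def2-SVP in the gas phase is 3.7 kcal/mol above the complex of the two partners, with C8-C9 at 2.67 Å (bond order 0.08), N7-C2 at 2.76 Å (0.05).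

The next matter is the top of the profile. In the transition state the reacting atoms form a ring of five atoms. The calculation gives a barrier of 6.8 kcal/mol in electronic energy above the complex of the two partners at B3LYP-D3(BJ)/def2-SVP in the gas phase. A single-point energy on the same geometry yields a barrier of 7.6 kcal/mol in electronic energy above the complex of the two partners at ωB97M-V/def2-TZVP//B3LYP-D3(BJ)/def2-SVP in the gas phase. As for its place, the transition state lies at 32% of the stretch of the path in which the bonds change, and judged by how far the bond changes have come, the transition state is early.

Beyond the top, the question is how the two closing contacts share the remaining way. Each bond can be followed through its own midpoint. In the computed bond orders, C8-C9 reaches half of its change at 46% of the stretch of the path in which the bonds change. For the other contact, N7-C2 reaches half of its change at 67% of that stretch. As for the sequence, along the path C8-C9 changes before N7-C2. On the question of a stop along the way, the path has a single stage.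

What remains is the product end, where both ring bonds and the energy are to be inspected: at 99% of the stretch of the path in which the bonds change the electronic energy at B3LYP-D3(BJ)/def2-SVP in the gas phase is 37.1 kcal/mol below the complex of the two partners, with C8-C9 at 1.54 Å (bond order 0.97), N7-C2 at 1.54 Å (0.99).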